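Look at the board with me: `Fc1cccc([N:4]=[N+:6]=[N-:8])c1.C[C:5](C)=[CH2:1]>>C[C:5]1(C)[N:8]=[N:6][N:4](c2cccc(F)c2)[CH2:1]1`.

Which bonds have to be made here? Two of them: N4-C1 and N8-C5. Which have to be broken? None outright, because every pair of atoms bonded on the left is still bonded on the right. What changes in the old bonds is their order: N4-N6 drops to a single bond, and C1-C5 drops to a single bond.

Now take the partners one at a time. On the left you have an aryl azide: a six-membered carbon ring bearing a fluorine and, meta to it, the chain of three nitrogens. N4 is the nitrogen on the ring, N6 the central one, N8 the terminal one. As drawn, N6 carries a formal plus charge and N8 a formal minus charge. Beside it stands the alkene, with C1 as its methylene end and C5 as the carbon bearing two methyl groups.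

So what joins to what? Read the product. The nitrogen with the aryl group, N4, is now bonded to the methylene carbon C1, and the terminal nitrogen N8 is bonded to C5. Walk round with your finger: C5, N8, N6, N4, C1 and back to C5, a ring of five atoms. The one double bond drawn in that ring joins N8 to N6, and the product as drawn has no formal charges left. Check the balance too: nothing leaves, and every atom of both reactants turns up in the product. N4 keeps its aryl group, C5 keeps both methyl groups, and no bond of the aryl ring changes.

What does the transition state look like? At the saddle point the reacting atoms, N4, N6, N8, C5 and C1, form a ring of five atoms. How high does that saddle point stand?

No structure was relaxed in a solvent: each number there rests on single points at the gas-phase geometries and is set against the gas phase; energies are electronic, at B3LYP-D3(BJ)/def2-SVP, the barrier counted from the complex of the two partners; 0.5 kcal/mol or less counts as about the same. The calculation finds a barrier of 20.5 kcal/mol in the gas phase. In the conductor-like model acetonitrile raises the barrier by 0.4 kcal/mol and toluene raises it by 0.2 kcal/mol: both count as about the same as in the gas phase. In SMD acetonitrile lowers the barrier by 0.7 kcal/mol and toluene lowers it by 1.2 kcal/mol. Between the conductor-like model and SMD the barrier differs most for toluene: by 1.4 kcal/mol, SMD's being the lower. The charges are IAO charges. The labelled atoms are N4, N6 and N8 of the azide chain and C1 and C5 of the alkene: at them N4-C1 and N8-C5 form, N4-N6 drops to a single bond, and C1-C5 drops to a single bond. Signs aside, the labelled atoms bear 0.32 e less charge at the transition state than at the reactant end of the path. In every 100 steps computed alike whose labelled atoms bear over 0.10 e less charge, signs aside, at the transition state, acetonitrile in the conductor-like model lowers the barrier in 31, raises it in 33 and leaves it about the same in 36: this step belongs to the 36 with about the same barrier; in SMD acetonitrile lowers this step's barrier.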